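Let us put the step on the board: `O(C)c1ccccc1[C@H](SC)C(=O)N1C[C@H]2[C:2]([O:4][CH2:3][CH:8]=[CH2:6])=[CH:9]SC([C@@H]2C1)(c1ccccc1)c1ccccc1>>c1cc(C2(c3ccccc3)S[C@H:9]([C:2]([C@H]3[C@H]2CN(C(=O)[C@H](c2ccccc2OC)SC)C3)=[O:4])[CH2:6][CH:8]=[CH2:3])ccc1`.

The forecaster thought of the unsubstituted parent ether as the baseline for the barrier. Three features were expected to shift that baseline here. The ring alkyl group on C2 and the sulfur on C9 should both help a little. Sulfur should stabilise developing radical or charge character at C9. The substituted C2 should favour a polarised fragment of the oxa-allyl kind. The thioether was thought to weaken the conjugation of the enol ether in the reactant somewhat. The forecaster pictured C9 inside a ring as working against all this. The carbon bearing the two phenyl groups should get in the way next to sulfur. The fused bicyclic framework should restrict how the allyl arm can lie over the ring. The forecaster judged the unsubstituted allyl terminus to keep the trouble at the forming bond moderate. On balance it reasoned that the barrier should come out under the baseline.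

For the geometry, the forecaster assumed the distances of the parent transition state as a guide. The donor substituents and the softer C9 terminus should loosen the structure slightly, so both distances were expected to be a little longer than in the parent.

Read left to right, the step is the Claisen rearrangement of an allyl enol ether.

Now we read the drawing for ourselves. C3-O4 breaks and C6-C9 forms. C2-C9 becomes single and O4-C2 becomes a double bond. C6-C8 becomes a single bond and C8-C3 rises to a double bond. The product carries a ketone at C2 and an allyl group on C9.

Both energies and geometries were taken from a neural network potential named OrbMol v2. Energies are gas-phase electronic energy, measured from the minimum at the start of the path, where nothing else is named.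

How high is the climb? We write down a barrier that comes to 30.6 kcal/mol. The blind forecast of 27.0 kcal/mol for the barrier lies 3.6 kcal/mol under the calculated value. For the step as a whole we note a reaction energy of -17.1 kcal/mol from the first minimum to the last. The path was traced from one starting conformer.

The bond orders are Wiberg values, computed with GFN2-xTB. How far have the bonds changed at the saddle point? We write C6-C9 with a bond order of 0.30 in the transition structure and C3-O4 with a bond order of 0.40. Around the enol part we have C2-C9 with a bond order of 1.38 and O4-C2 with a bond order of 1.40. The allyl part shows C8-C3 with a bond order of 1.39 and C6-C8 with a bond order of 1.54.

Now the distances. The forming bond shows C6-C9 measuring 1.54 Å at the end of the path, against a C6-C9 distance of 2.26 Å in the transition state. The guess of 2.33 Å for C6-C9 is 0.07 Å longer than the calculated value. The breaking bond shows a C3-O4 length of 1.43 Å at the path's start, against a C3-O4 distance of 1.93 Å in the transition state. The forecast of 1.95 Å for C3-O4 is 0.02 Å longer than the calculated value. The potential approximates ωB97M-V/def2-TZVPD. The energy of the saddle point was lowered by three tenths of a kcal/mol, a correction fitted to DFT on steps of this kind.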